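Look at the groups around the reacting atoms before anything else. Here is the step as drawn: `c1ccc([C:9](=[O:4])[N-:1][N+:6]#[C:3]c2ccccc2)cc1>>c1ccc(-[c:9]2[o:4][c:3](-c3ccccc3)[n:6][n:1]2)cc1`. A phenyl group sits on C9, and a second phenyl group sits on C3. C9 also carries O4 through a double bond, and it is joined to N1, which bears the negative formal charge. Next to N1 stands N6 with the positive formal charge, and N6 is tied to C3 by a triple bond. So you are looking at an open chain of five atoms, running O4, C9, N1, N6, C3, with a phenyl group on each of its two carbons.

What are the two ends of that chain? O4 is one end and C3 is the other. What has to happen for them to meet? C3-O4 forms, and that new bond closes the chain on itself. Nothing leaves, and you can see that no bond breaks. Now look along the rest of the chain. C9-O4 drops to a single bond, N1-C9 gains double-bond character, and C3-N6 drops from a triple to a double bond. O4 starts out bonded to C9 alone and ends up between C9 and C3.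

Do the phenyl groups take part? You can see that each stays on its own carbon from one side of the arrow to the other. The product holds a five-membered ring of two nitrogens, one oxygen and two carbons, and both formal charges are gone.

How high is the barrier to this ring closure? Energies are electronic, at B3LYP-D3(BJ)/def2-SVP; the barrier is counted from the minimum at the reactant end of the path; each number in a solvent rests on single points at the gas-phase geometries and is set against the gas phase; 0.5 kcal/mol or less counts as about the same. For this closure the calculation gives a barrier of 6.5 kcal/mol in the gas phase. With the conductor-like model, acetonitrile raises the barrier by 1.6 kcal/mol; toluene raises it by 0.8 kcal/mol. With SMD, acetonitrile raises the barrier by 1.8 kcal/mol; toluene raises it by 1.5 kcal/mol. Between the conductor-like model and SMD the barrier differs most for toluene: by 0.7 kcal/mol, SMD's being the higher. The charges are IAO charges. The labelled atoms are C9 and O4 of the carbonyl group, the two nitrogens N1 and N6, and C3, the carbon that bears the second phenyl group; at these atoms C3-O4 forms, while N1-C9, C3-N6 and C9-O4 change their bond order. Signs aside, the labelled atoms bear about as much charge at the transition state as at the reactant end of the path. In every 100 steps computed alike whose labelled atoms bear about as much charge, signs aside, at the transition state, acetonitrile in the conductor-like model lowers the barrier in 46, raises it in 18 and leaves it about the same in 36: this step belongs to the 18 with the higher barrier; in SMD acetonitrile raises this step's barrier.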